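Two new bonds have to be made in `Fc1ccc([N:3]=[N+:5]=[N-:1])cc1.O=[N+]([O-])[C:2]1=[CH:7]CCC1>>O=[N+]([O-])[C@:2]12CCC[C@H:7]1[N:3](c1ccc(F)cc1)[N:5]=[N:1]2`: N3-C7 and N1-C2. No bond is drawn as breaking. C7-C2 and N3-N5 each drop to a single bond. As drawn, from left to right, this step is a 1,3-dipolar cycloaddition of an azide to an alkene. Reading the two partners label by label, N3 is the azide nitrogen that carries the fluorophenyl ring, N1 is the other end of the azide, C2 is the alkene carbon that carries the nitro group, and C7 is the alkene carbon with a hydrogen on it. Each new bond joins one end of the azide to one alkene carbon.

When a colleague asks how high the barrier of this step is, which number do I hand over? How far does it move when I change the kind of energy? And how far does it move when I keep the structures and change the method?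

We need one agreed starting line. Energies are given in electronic energy at ωB97M-V/def2-TZVP//B3LYP-D3(BJ)/def2-SVP in the gas phase and a barrier is counted from the separated molecules, unless something else is named. On that footing, this saddle point carries a barrier that comes to 15.2 kcal/mol above the separated molecules, in electronic energy at ωB97M-V/def2-TZVP//B3LYP-D3(BJ)/def2-SVP in the gas phase.

Now walk along the kinds of energy, one at a time. The next entry is a barrier that comes to 16.1 kcal/mol above the separated molecules, in electronic energy with zero-point energy at ωB97M-V/def2-TZVP//B3LYP-D3(BJ)/def2-SVP in the gas phase. After that comes a barrier that comes to 15.7 kcal/mol above the separated molecules, in enthalpy at ωB97M-V/def2-TZVP//B3LYP-D3(BJ)/def2-SVP in the gas phase. The figure that goes into a rate is the gap between the starting molecules and the saddle point once heat and the motions of the atoms are counted in. For this step the calculation arrives at a barrier that comes to 29.4 kcal/mol above the separated molecules, in free energy (harmonic, 1 atm) at ωB97M-V/def2-TZVP//B3LYP-D3(BJ)/def2-SVP in the gas phase. Changing the handling of the low modes brings a barrier that comes to 30.5 kcal/mol above the separated molecules, in free energy (low modes after Grimme, 1 atm) at ωB97M-V/def2-TZVP//B3LYP-D3(BJ)/def2-SVP in the gas phase. The standard state comes next, and the harmonic treatment then stands at a barrier that comes to 27.5 kcal/mol above the separated molecules, in free energy (harmonic, 1 M) at ωB97M-V/def2-TZVP//B3LYP-D3(BJ)/def2-SVP in the gas phase. With the low modes handled the other way, the entry is a barrier that comes to 28.6 kcal/mol above the separated molecules, in free energy (low modes after Grimme, 1 M) at ωB97M-V/def2-TZVP//B3LYP-D3(BJ)/def2-SVP in the gas phase. For one direct comparison on the optimisation method itself, going from electronic energy to free energy (harmonic, 1 M) at B3LYP-D3(BJ)/def2-SVP in the gas phase raises the barrier, counted from the separated molecules, by 12.3 kcal/mol.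

Next, leave the structures alone and change the method. With the saddle point and the minima on both sides kept as optimised at B3LYP-D3(BJ)/def2-SVP, the barrier in electronic energy above the separated molecules in the gas phase comes to 9.6 kcal/mol at B3LYP-D3(BJ)/def2-SVP, 13.7 kcal/mol at M06-2X/6-311+G(d,p), 14.1 kcal/mol at ωB97X-D/6-311+G(d,p), 17.8 kcal/mol at ωB97X-D/def2-TZVP and 15.2 kcal/mol at ωB97M-V/def2-TZVP. Taking the methods one at a time, set against B3LYP-D3(BJ)/def2-SVP, M06-2X/6-311+G(d,p)//B3LYP-D3(BJ)/def2-SVP raises the barrier, counted from the separated molecules, by 4.1 kcal/mol; both barriers are in electronic energy in the gas phase. Next in line, set against B3LYP-D3(BJ)/def2-SVP, ωB97X-D/6-311+G(d,p)//B3LYP-D3(BJ)/def2-SVP raises the barrier, counted from the separated molecules, by 4.5 kcal/mol; both barriers are in electronic energy in the gas phase. Changing the basis under that same functional, set against B3LYP-D3(BJ)/def2-SVP, ωB97X-D/def2-TZVP//B3LYP-D3(BJ)/def2-SVP raises the barrier, counted from the separated molecules, by 8.2 kcal/mol; both barriers are in electronic energy in the gas phase.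

Where does the step lead once the new ring is closed? The path shows a -22.9 kcal/mol reaction energy between the minima at the two ends of the path, in electronic energy at B3LYP-D3(BJ)/def2-SVP in the gas phase. It also shows a -27.1 kcal/mol reaction energy between the minima at the two ends of the path, in electronic energy at ωB97M-V/def2-TZVP//B3LYP-D3(BJ)/def2-SVP in the gas phase.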